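Read as drawn, the two reactants are `C/[CH:4]=[CH:8]\O` and `N[CH:6]=[O:3]`. In the first, a double bond joins C4 and C8; C4 bears the methyl group and C8 bears the hydroxyl group. In the second, C6 bears the amino group and a hydrogen, and it is doubly bonded to O3. That hydrogen is called H6 wherever it takes part.

Four channels share this pair of reactants, and one feature is common to them all: C8-C4 drops to a single bond. Channel 4 is drawn as `C/[CH:4]=[CH:8]\O.N[CH:6]=[O:3]>>C[CH:4]1[O:3][CH:6](N)[CH:8]1O`. Here C8-C6 and C4-O3 form, C6-O3 drops to a single bond, and the product is a four-membered ring. Channel 2 is drawn as `C/[CH:4]=[CH:8]\O.N[CH:6]=[O:3]>>C[C@@H:4]1[C@H:6](N)[O:3][C@@H:8]1O`. It pairs the same atoms the other way round: C4-C6 and C8-O3 form, C6-O3 drops to a single bond, and the product is again a four-membered ring. Channel 3 is drawn as `C/[CH:4]=[CH:8]\O.N[CH:6]=O>>C[CH2:4][CH:8](O)[C:6](N)=O`. Here C6-H6 breaks, while C4-H6 and C8-C6 form; the product is an open chain, and C6 keeps its amino group and its carbonyl oxygen. Channel 1 is drawn as `C/[CH:4]=[CH:8]\O.N[CH:6]=[O:3]>>C[CH2:4][CH:8](O)[O:3][C-:6]=[NH2+]`. Here C6-H6 breaks, C4-H6 and C8-O3 form, C6-O3 drops to a single bond, and the bond from C6 to the nitrogen rises to a double bond; the product is an open chain with a formal negative charge on C6 and a formal positive charge on the nitrogen. In channels 3 and 1, then, H6 is bonded to C6 in the reactant and to C4 in the product.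

From the structures alone one would expect polarity to separate these channels. The forecaster reasoned that C4 would be electron rich and that C6 would be electron poor. It reasoned that channel 2 would match these polarities, and that this channel would have the lowest barrier of the four. The forecaster expected channel 4 to lie above channel 2, because two electron-rich centres would have to approach each other. The forecaster thought that breaking the carbon-hydrogen bond at C6 in a tight arrangement would be costly, and that channel 3 would lie above both ring-forming channels. The forecaster expected channel 1 to have the highest barrier of all, because its transition state would have to carry the charge separation of its product.

Unless something else is named, an energy here is an electronic energy at B3LYP-D3/TZVP in the gas phase, and a barrier is counted from the separate reactants, each as the data set optimised it on its own. The energies are the RGD1 data set's own, at B3LYP-D3/TZVP; the set assigned each saddle point to its reaction with a trained classifier and reports no path followed from any of them at a DFT level; bond orders and charges are ours, at B3LYP-D3(BJ)/def2-SVP on the data set's geometries. On the four barriers: the blind forecast that the barriers would rise in the order channel 2, channel 4, channel 3 and channel 1 does not hold: in rising order of the barrier in electronic energy at B3LYP-D3/TZVP in the gas phase (above the separate reactants, each as the data set optimised it on its own): channel 1, 44.5 kcal/mol; channel 2, 49.4 kcal/mol; channel 4, 61.4 kcal/mol; channel 3, 68.9 kcal/mol.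

The saddle points can now be taken one at a time, by length and by how far the bonds have changed. By bond order is meant the Wiberg bond order in the IAO basis, at B3LYP-D3(BJ)/def2-SVP on the data set's geometries. The reacting atoms of channel 4 form a ring of four, and its transition state shows 1.95 Å for C8-C6 and 2.00 Å for C4-O3 at the transition state of channel 4. On average the two forming bonds stand at 44% of their change in bond order, with a synchronicity of 0.89 at the transition state of channel 4. In channel 2 the reacting atoms again form a ring of four, and the optimised structure has 1.93 Å for C4-C6 and 2.01 Å for C8-O3 at the transition state of channel 2. On average the two forming bonds stand at 43% of their change in bond order, with a synchronicity of 0.78 at the transition state of channel 2. Channel 3 also has a ring of four reacting atoms, with H6 as one of its members, and its transition state shows 1.62 Å for C4-H6 and 1.70 Å for C8-C6 and 1.23 Å for C6-H6 at the transition state of channel 3. On average the three forming and breaking bonds stand at 44% of their change in bond order, with a synchronicity of 0.66 at the transition state of channel 3. In channel 1 the reacting atoms form a ring of five, and the computed structure has 1.23 Å for C4-H6 and 2.09 Å for C8-O3 and 1.65 Å for C6-H6 at the transition state of channel 1. On average the three forming and breaking bonds stand at 56% of their change in bond order, with a synchronicity of 0.83 at the transition state of channel 1.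

Two of the barriers can be set side by side: the barrier in electronic energy at B3LYP-D3/TZVP in the gas phase (above the separate reactants, each as the data set optimised it on its own) of channel 2 lies 4.9 kcal/mol above that of channel 1. No winner is named among these channels: the data set holds further channels from this reactant that are not told here. Across all four channels the computed values span a range of 24.4 kcal/mol between the smallest and the largest value of the barrier in electronic energy at B3LYP-D3/TZVP in the gas phase (above the separate reactants, each as the data set optimised it on its own) in the series.

What sets the transition states apart? The first question is where each one stands. The transition state is central in all four channels. The next question concerns the bonds inside each channel that involves H6. In channel 3 the bond to compare with the others is C8-C6. At the transition state of channel 3, C8-C6 is further along than C4-H6, and C8-C6 is further along than C6-H6 at the transition state of channel 3. In channel 1 the comparison runs against C8-O3: at the transition state of channel 1, C4-H6 is further along than C8-O3, and C6-H6 is further along than C8-O3 at the transition state of channel 1.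

Now the reaction energies, with one molecule on the product side of every channel. In rising order of the reaction energy in electronic energy at B3LYP-D3/TZVP in the gas phase (between the molecules of the two sides, each as the data set optimised it on its own): channel 3, -25.4 kcal/mol; channel 2, 6.2 kcal/mol; channel 4, 12.1 kcal/mol; channel 1, 25.9 kcal/mol. Does the reaction energy go along with the barrier here? Among the four channels, in five of the six pairs that differ in both, the lower barrier in electronic energy at B3LYP-D3/TZVP in the gas phase goes with the higher reaction energy, in the other one with the lower.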